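`C[C:1]1=[C:9](c2c(F)c(F)c(F)c(F)c2F)[CH2:7][O:4][S@:6](=O)[CH2:5]1>>C[C:1]([C:9](c1c(F)c(F)c(F)c(F)c1F)=[CH2:7])=[CH2:5].O=[S:6]=[O:4]`

`COc1ccccc1[C:9]1=[C:1](C)[CH2:5][S@:6](=O)[O:4][CH2:7]1>>COc1ccccc1[C:9]([C:1](C)=[CH2:5])=[CH2:7].O=[S:6]=[O:4]`

The two reactions drawn here belong to one class: read from left to right, each is a retro-hetero-Diels-Alder loss of sulfur dioxide from a sultine to a diene.

The pentafluorophenyl member and the 2-methoxyphenyl member differ in one group, the aryl ring on C9. In the pentafluorophenyl member that ring carries fluorine at all five free positions; in the 2-methoxyphenyl member it carries one methoxy group, on the ring carbon adjacent to the point of attachment. The rest of the drawing is shared. Each reactant is a sultine, a ring of six atoms running C1, C9, C7, O4, S6, C5 and back to C1. C1 bears a methyl group and is doubly bonded to C9, C7 and C5 are methylene carbons, and S6 carries a second oxygen outside the ring. In both members, C5-S6 breaks and C7-O4 breaks, which opens the ring at two places; no new bond between separate atoms forms. C1-C9 drops to a single bond. C5-C1 rises to a double bond, and so does C9-C7. O4-S6 rises to a double bond. The changed group sits on an atom that keeps all its neighbours: C9 takes part in neither breaking bond and stands directly next to C7, the carbon end of C7-O4. The products are sulfur dioxide, made of S6, O4 and the second oxygen, and a diene whose four-carbon chain runs C5, C1, C9, C7, with the methyl group on C1 and the aryl ring on C9.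

The two barriers have one kind of zero: the reactant at its lowest located minimum; no structure is optimised anew in the solvent model: the geometries are the gas-phase ones; no lower barrier is named where the two lie within 1.0 kcal/mol; the barriers are told in electronic energy, all of them at B3LYP-D3(BJ)/def2-SVP.

The pentafluorophenyl member's barrier stands at 20.5 kcal/mol and the 2-methoxyphenyl member's at 18.8 kcal/mol in the gas phase: the 2-methoxyphenyl member has the lower one, by 1.7 kcal/mol.

The pentafluorophenyl member comes to a barrier of 20.6 kcal/mol in a conductor-like polarizable continuum model of toluene, the 2-methoxyphenyl member to one of 18.9 kcal/mol; the 2-methoxyphenyl member's is the lower by 1.7 kcal/mol.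

From the gas phase to the conductor-like model of toluene the pentafluorophenyl member's barrier moves by +0.1 kcal/mol and the 2-methoxyphenyl member's by +0.1 kcal/mol: taken as the 2-methoxyphenyl member's barrier less the pentafluorophenyl member's, the gap is -1.7 kcal/mol before the change and after, no move to the tenth.

For the 240 pairs counted in this class, which 221 reactions make up, by size, the median move is 0.3 kcal/mol for a barrier and 0.2 kcal/mol for a gap, and eight gaps of ten move by 0.4 kcal/mol or less; among the 117 pairs with a called gap in the gas phase the order is the same in the conductor-like model of toluene for 112, the other way round for none and too close to call for 5; the count holds this pair too.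

Where a further pair of the class comes in, the gap in the gas phase stands for the gap in the conductor-like model of toluene, give or take 0.4 kcal/mol in eight cases of ten; a single barrier moves further, though by less than twice as much: 0.3 kcal/mol in the median against 0.2 kcal/mol; these numbers are on the change of medium alone, not on how true the continuum model is.

This pair's own move of the gap, 0.0 kcal/mol, lies within the 0.4 kcal/mol of eight in ten; the pair's order holds: the 2-methoxyphenyl member has the lower barrier in the gas phase and in the conductor-like model of toluene.

How often such an estimate holds was counted on some computed cases of the class; for further cases it may hold less often.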